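`CC[C:5]#[N+:9][CH2-:8].C[C:3]#[C:7]C1CCC1`

On the left stand two partners. One has an ethyl group on C5, which is triple-bonded to the positive N9, and N9 carries C8, a bare methylene end with the negative charge. The other is an alkyne with a methyl group on C3 and a cyclobutyl ring on C7. Drawn in full, the step is `CC[C:5]#[N+:9][CH2-:8].C[C:3]#[C:7]C1CCC1>>CC[C:5]1=[N:9][CH2:8][C:3](C)=[C:7]1C1CCC1`. Two bonds form: C5-C7 and C8-C3. The product is a five-membered ring carrying the ethyl group, the methyl group and the cyclobutyl ring.

The step drawn here, read from left to right, is a 1,3-dipolar cycloaddition of a nitrile ylide to an alkyne.

From these structures one would expect a very reactive dipole. The forecaster reasoned that such a dipole sat high in energy with a narrow gap between its frontier orbitals. It expected that to make for an easy addition. The forecaster argued that the alkyl groups on the alkyne would raise its occupied level slightly. The forecaster thought the ethyl group and the cyclobutyl ring would come close at the forming bond and add some cost. The forecaster pictured a charge-separated dipole and an alkyne turning into a ring with two double bonds. It judged that ring to carry little tension. The step should run strongly downhill.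

For the numbers that follow, the level is ωB97M-V/def2-TZVP//B3LYP-D3(BJ)/def2-SVP in the gas phase, the energies are given in electronic energy and a barrier is counted from the separated molecules, unless something else is named. The calculation finds a barrier that comes to 11.1 kcal/mol in electronic energy above the separated molecules at ωB97M-V/def2-TZVP//B3LYP-D3(BJ)/def2-SVP in the gas phase. The blind forecast of 12.0 kcal/mol for the barrier in electronic energy above the separated molecules at ωB97M-V/def2-TZVP//B3LYP-D3(BJ)/def2-SVP in the gas phase proved 0.9 kcal/mol too high, which counts as a hit.

That figure is bare electronic energy, and a chemist planning a reaction wants to see the other kinds as well. Zero-point energy comes in next, with a barrier that comes to 11.9 kcal/mol in electronic energy with zero-point energy above the separated molecules at ωB97M-V/def2-TZVP//B3LYP-D3(BJ)/def2-SVP in the gas phase. Enthalpy gives a barrier that comes to 11.6 kcal/mol in enthalpy above the separated molecules at ωB97M-V/def2-TZVP//B3LYP-D3(BJ)/def2-SVP in the gas phase. The next kind is the one a chemist ties to the rate at a given temperature: the climb to the saddle point with heat and molecular motion counted in. In free energy the calculation arrives at a barrier that comes to 24.6 kcal/mol in free energy (harmonic, 1 atm) above the separated molecules at ωB97M-V/def2-TZVP//B3LYP-D3(BJ)/def2-SVP in the gas phase. The barrier, counted from the separated molecules, rises by 13.5 kcal/mol when free energy (harmonic, 1 atm) takes the place of electronic energy at B3LYP-D3(BJ)/def2-SVP in the gas phase. The treatment of the low modes is the next choice, and it leads to a barrier that comes to 25.1 kcal/mol in free energy (low modes after Grimme, 1 atm) above the separated molecules at ωB97M-V/def2-TZVP//B3LYP-D3(BJ)/def2-SVP in the gas phase. The other standard state brings a barrier that comes to 22.7 kcal/mol in free energy (harmonic, 1 M) above the separated molecules at ωB97M-V/def2-TZVP//B3LYP-D3(BJ)/def2-SVP in the gas phase. With both changes the calculation lands on a barrier that comes to 23.2 kcal/mol in free energy (low modes after Grimme, 1 M) above the separated molecules at ωB97M-V/def2-TZVP//B3LYP-D3(BJ)/def2-SVP in the gas phase.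

Now keep the geometries and change the method. With the saddle point and the minima on both sides kept as optimised at B3LYP-D3(BJ)/def2-SVP, the barrier in electronic energy above the separated molecules in the gas phase comes to 8.7 kcal/mol at B3LYP-D3(BJ)/def2-SVP, 12.0 kcal/mol at M06-2X/def2-TZVP, 12.6 kcal/mol at ωB97X-D/def2-TZVP and 11.1 kcal/mol at ωB97M-V/def2-TZVP. Set against B3LYP-D3(BJ)/def2-SVP, M06-2X/def2-TZVP//B3LYP-D3(BJ)/def2-SVP raises the barrier, counted from the separated molecules, by 3.3 kcal/mol; both barriers are in electronic energy in the gas phase. Set against B3LYP-D3(BJ)/def2-SVP, ωB97X-D/def2-TZVP//B3LYP-D3(BJ)/def2-SVP raises the barrier, counted from the separated molecules, by 3.9 kcal/mol; both barriers are in electronic energy in the gas phase.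

That leaves the far side of the saddle point, where the ring stands finished. The step has a reaction energy of -89.0 kcal/mol in electronic energy between the minima at the two ends of the path at ωB97M-V/def2-TZVP//B3LYP-D3(BJ)/def2-SVP in the gas phase. A second figure is a reaction energy of -83.9 kcal/mol in electronic energy between the minima at the two ends of the path at B3LYP-D3(BJ)/def2-SVP in the gas phase. A third is a reaction energy of -93.8 kcal/mol in electronic energy between the separate, relaxed molecules of the two sides at ωB97M-V/def2-TZVP//B3LYP-D3(BJ)/def2-SVP in the gas phase. The blind forecast of -65.0 kcal/mol for the reaction energy in electronic energy between the separate, relaxed molecules of the two sides at ωB97M-V/def2-TZVP//B3LYP-D3(BJ)/def2-SVP in the gas phase proved 28.8 kcal/mol too high.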